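`CC[S:9]([CH2:8][CH3:5])=[N:7]C(=O)C1OCCO1`

Sulfur S9 of `CC[S:9]([CH2:8][CH3:5])=[N:7]C(=O)C1OCCO1` carries two ethyl groups and a double bond to nitrogen N7, and N7 carries an acyl group. As drawn, the step is `CC[S:9]([CH2:8][CH3:5])=[N:7]C(=O)C1OCCO1>>[CH2:5]=[CH2:8].CC[S:9][NH:7]C(=O)C1OCCO1`. As drawn, from left to right, this step is a syn elimination of a sulfilimine over five centres, the nitrogen taking the beta hydrogen, giving an alkene and a sulfenamide.

One of the two ethyl groups is the one that reacts: C8 is its methylene carbon, bonded to S9, and C5 is its methyl carbon, which holds H5 and two further hydrogens. The carbonyl carbon on N7 is bonded to a ring carbon that bears one hydrogen and is bonded to both ring oxygens. That ring has five members, three carbons and two oxygens, with a two-carbon bridge joining the oxygens. On the right stand two molecules. One is ethene, `[CH2:5]=[CH2:8]`, made of C5 and C8 with their remaining hydrogens. The other is `CC[S:9][NH:7]C(=O)C1OCCO1`, in which the sulfur holds the remaining ethyl group and a single bond to nitrogen, and the nitrogen holds the acyl group and H5. H5-N7 forms. H5-C5 breaks, and C8-S9 breaks. C5-C8, a single bond on the left, rises to a double bond on the right. The sulfur-nitrogen bond is drawn double on the left and single on the right.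

Each reaction energy is taken between the separate, relaxed molecules of the two sides; both levels are run on one set of geometries, from B3LYP-D3(BJ)/def2-SVP; electronic energies in the gas phase are used throughout. At M06-2X/def2-TZVP this step's reaction energy is 5.0 kcal/mol; at ωB97M-V/def2-TZVP it is 5.7 kcal/mol; that is a shift of +0.7 kcal/mol. Within the class, over 95 counted steps, the median shift is +1.0 kcal/mol, with eight of ten between +0.6 kcal/mol and +1.4 kcal/mol; this step, one of those counted, lies inside that span. As to a further step of the class, the reaction energy at ωB97M-V/def2-TZVP is estimated as the one at M06-2X/def2-TZVP plus 1.0 kcal/mol; 0.4 kcal/mol is the margin, as far as that span reaches from the median; the margin is on the shift between the two levels alone, not on how accurate either level is. Applied to this step, the rule turns 5.0 kcal/mol into 6.0 kcal/mol (plus 1.0 kcal/mol); at ωB97M-V/def2-TZVP the calculation gives 5.7 kcal/mol; the difference, 0.3 kcal/mol, is inside the margin; taken over unchanged, the value at M06-2X/def2-TZVP would lie 0.7 kcal/mol from the one at ωB97M-V/def2-TZVP.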